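In `C[SiH:5](C)[C@@H:7]1[CH:6]=[CH:8][CH:9]=[C:2]1c1cccc(Cl)c1>>C[SiH:5](C)[C@:2]1(c2cccc(Cl)c2)[CH:7]=[CH:6][CH:8]=[CH:9]1`, the bond to make is Si5-C2 and the bond to break is Si5-C7. The step drawn here, read from left to right, is a [1,5]-sigmatropic shift of a silyl group around a cyclopentadiene ring.

Going round the five-membered ring of the reactant, one meets C7, C6, C8, C9 and C2, and C2 is bonded back to C7. C7 is the one saturated ring carbon, drawn with a defined configuration. It carries a hydrogen and the dimethylsilyl group, whose silicon, Si5, bears two methyl groups and a hydrogen of its own. The ring double bonds as drawn are C8-C6 and C2-C9. C2 carries the aryl group, a phenyl ring with a chlorine meta to the point of attachment, and it has no hydrogen. C6, C8 and C9 carry one hydrogen each. C7 and C2 are neighbours in the ring, so the silyl group has one ring position to travel, from the carbon with a hydrogen to the carbon with the aryl group. Silicon keeps its two methyl groups and its hydrogen. The aryl ring and its chlorine take part in none of the bond changes. On the ring, C7-C6 rises to a double bond and C9-C8 rises to a double bond. C2-C9 drops to a single bond and C8-C6 drops to a single bond. New in the product is a ring carbon with two substituents: C2 now bears Si5 and the aryl group, while C7, now part of a double bond, bears its hydrogen alone.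

Barriers from the reactant at its lowest located minimum, in electronic energy, in the gas phase, on geometries optimised at B3LYP-D3(BJ)/def2-SVP. The barrier of this step: 14.3 kcal/mol at M06-2X/def2-TZVP; 15.0 kcal/mol at ωB97M-V/def2-TZVP; the move, +0.7 kcal/mol. Over 212 steps of the class, computed alike, that change has a median of +1.0 kcal/mol; its middle eight tenths run from +0.7 kcal/mol to +1.1 kcal/mol: this step lies at the lower edge of that span. Add the class's median to a barrier at M06-2X/def2-TZVP: in eight of ten or more of these steps the sum lay within 0.3 kcal/mol of the barrier at ωB97M-V/def2-TZVP; on a next step of the class allow for as much. For this step the sum is 15.3 kcal/mol and the barrier at ωB97M-V/def2-TZVP 15.0 kcal/mol: 0.3 kcal/mol apart, within the allowance.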